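`F[C:2]F.C1CC([C:9]2=[CH:6]CCCC2)C1`

Two bonds have to be made, C2-C6 and C2-C9, and none has to be broken, in the step `F[C:2]F.C1CC([C:9]2=[CH:6]CCCC2)C1>>F[C:2]1(F)[C@@H:6]2CCCC[C@:9]12C1CCC1`. C6-C9 drops to a single bond.

The step drawn here, read from left to right, is an addition of a singlet carbene to an alkene (cyclopropanation).

The carbene is `F[C:2]F`: C2 carries two fluorine atoms and has no other neighbour. So it enters with two bonds and leaves with four. The alkene is `[CH:6]1=[C:9](C2CCC2)CCCC1`, a six-membered ring with its double bond between C6 and C9. C6 bears one hydrogen, and C9 bears the cyclobutyl group and no hydrogen. Each of these two atoms has one further ring neighbour. The product is `F[C:2]1(F)[C@@H:6]2CCCC[C@@:9]21C1CCC1`. It holds a three-membered ring fused to a six-membered ring, and a four-membered ring stands on it as a substituent. The atoms of the new ring are C2, C6 and C9; the two fluorine atoms stay on C2, the hydrogen stays on C6, and the cyclobutyl group stays on C9.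

What the drawn structures leave open is the path between them: where the atoms stand along it, where the transition state falls, how high it is, and how far the new bonds have come there.

Two conventions come in here. Unless something else is named, barriers are counted from the complex of the two partners and given in electronic energy, in the gas phase, at B3LYP-D3(BJ)/def2-SVP. For the bonds, the bond orders are of Wiberg's kind, in the IAO basis. The path has a single stage.

How far does C2 stand from C6 and from C9 near the start of the stretch, and what is the energy there? Once 4% of the stretch of the path in which the bonds change lies behind, the electronic energy at B3LYP-D3(BJ)/def2-SVP in the gas phase has come to 0.8 kcal/mol above the complex of the two partners; C2-C6 measures 2.50 Å (bond order 0.13), C2-C9 measures 2.82 Å (0.10).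

Where does the transition state lie on this stretch? The transition state lies at 38% of the stretch of the path in which the bonds change.

How high is that transition state? In the calculation, the climb comes out as a 3.9 kcal/mol barrier at B3LYP-D3(BJ)/def2-SVP in the gas phase, in electronic energy, above the complex of the two partners. Next to it stands an 8.9 kcal/mol barrier at ωB97M-V/def2-TZVP//B3LYP-D3(BJ)/def2-SVP in the gas phase, in electronic energy, above the complex of the two partners.

How far have the new bonds at C2 come at the transition state? The two forming bonds have made 37% of their change in bond order at the transition state, on average: by that measure (under 40% early, over 60% late) it is early; where it lies on the way, in per cent of the stretch, is another measure.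

The next point to look at again concerns C2, C6 and C9, on the other side of the transition state. Once 50% of the stretch of the path in which the bonds change lies behind, the electronic energy at B3LYP-D3(BJ)/def2-SVP in the gas phase has come to 2.2 kcal/mol above the complex of the two partners; C2-C6 measures 1.75 Å (bond order 0.68), C2-C9 measures 2.42 Å (0.46). At 50% of that stretch the path is not yet at its end: the energy there lies 48.9 kcal/mol above the minimum at the product end of the path. The step has a reaction energy of -46.7 kcal/mol at B3LYP-D3(BJ)/def2-SVP in the gas phase, in electronic energy, between the minima at the two ends of the path.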